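Start with what you can read off the drawing. The 2-fluorophenyl member runs `c1ccc([N+:6](=[CH2:8])[O-:3])cc1.Fc1ccccc1[C:5]#[CH:4]>>Fc1ccccc1[C:5]1=[CH:4][CH2:8][N:6](c2ccccc2)[O:3]1`. What sits on the reacting atoms? The nitrone `[CH2:8]=[N+:6]([O-:3])c1ccccc1` has a phenyl group on N6, and that nitrogen also holds O3 and the methylene end, C8. The alkyne `[CH:4]#[C:5]c1ccccc1F` carries a hydrogen on C4 and the aryl ring on C5. Two bonds form, C8-C4 and O3-C5, and the product `Fc1ccccc1[C:5]1=[CH:4][CH2:8][N:6](c2ccccc2)[O:3]1` has a five-membered ring. C8-N6 drops to a single bond, and C4-C5 drops from a triple to a double bond.

Now the change. In the pentafluorophenyl member the alkyne is `[CH:4]#[C:5]c1c(F)c(F)c(F)c(F)c1F`, and the nitrone stays the same. The varied group stands directly on C5, an atom that takes on a new bond. Both rings have fluorine ortho to C5, and the pentafluorophenyl ring has fluorine on all five free positions.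

What would you expect from these structures? The forecaster reasoned that the nitrone would supply the occupied orbital in the main interaction. It expected the barrier to fall as the alkyne became a better acceptor. One ortho fluorine should pull electrons mildly, while five fluorines should pull the acceptor orbital of the alkyne down. The forecaster judged that the second ortho fluorine would add little at C5. It expected distortion of the alkyne to be comparable in the two members. It concluded that the pentafluorophenyl alkyne would have the lower barrier, by a gap that would reflect a real gain in orbital interaction.

Unless something else is named, an energy here is an electronic energy at ωB97M-V/def2-TZVP on geometries from B3LYP-D3(BJ)/def2-SVP in the gas phase and a barrier is counted from the separated molecules. On direction, the blind forecast that the pentafluorophenyl member would have the lower barrier holds: the barrier in electronic energy above the separated molecules at ωB97M-V/def2-TZVP//B3LYP-D3(BJ)/def2-SVP in the gas phase for the pentafluorophenyl member, 7.8 kcal/mol, is lower than that for the 2-fluorophenyl member, 9.4 kcal/mol. Set side by side, the barrier in electronic energy above the separated molecules at ωB97M-V/def2-TZVP//B3LYP-D3(BJ)/def2-SVP in the gas phase of the 2-fluorophenyl member lies 1.6 kcal/mol above that of the pentafluorophenyl member. For the size of the effect, the blind forecast of 2.0 kcal/mol for the gap by which the pentafluorophenyl member would lie below the other, both barriers taken in electronic energy above the separated molecules at ωB97M-V/def2-TZVP//B3LYP-D3(BJ)/def2-SVP in the gas phase, came out 0.4 kcal/mol too large, which counts as a hit.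

Now turn to the two transition states. The group sits on C5. The bond to ask about is O3-C5, and then C8-C4. By bond order is meant the Wiberg bond order in the IAO basis, at B3LYP-D3(BJ)/def2-SVP. Which forming bond has come the further way in each member? At the transition state of the pentafluorophenyl member, O3-C5 is less advanced than C8-C4. At the transition state of the 2-fluorophenyl member, C8-C4 is further along than O3-C5. How do the two members compare, bond by bond? The two members are about the same in the C8-C4 distance, the O3-C5 distance, the mean share of their change in bond order that the two forming bonds have made and the synchronicity, all at the transition state. And where on the path do these saddle points stand? The transition state is early in both members.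

Where does the step end? In the calculation, the reaction energy in electronic energy between the separate, relaxed molecules of the two sides at ωB97M-V/def2-TZVP//B3LYP-D3(BJ)/def2-SVP in the gas phase for the 2-fluorophenyl member, -54.9 kcal/mol, is lower than that for the pentafluorophenyl member, -53.4 kcal/mol. Last, what do you see with the method that built the geometries? The barrier in electronic energy above the separated molecules at B3LYP-D3(BJ)/def2-SVP in the gas phase for the 2-fluorophenyl member, 2.6 kcal/mol, is higher than that for the pentafluorophenyl member, 1.0 kcal/mol.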